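`CN(C)C(=O)C[CH2:6][C:3]([N-:8][O:5][C:4](C)=O)=[O:7]`

Question: by what path does this anion give an isocyanate and a carboxylate ion, where does the transition state lie, how high is the barrier, and in what order do the bonds change?

In the reactant the negative charge is drawn on N8, which bears no hydrogen and has two neighbours: the carbonyl carbon C3 and the oxygen O5. O5 is joined to C4, the carbonyl carbon of an acetyl group, which also holds a methyl group. C3 holds the double-bonded O7 and the methylene carbon C6, and C6 leads through a second methylene group to the dimethylamide group. As drawn, the step is `CN(C)C(=O)C[CH2:6][C:3]([N-:8][O:5][C:4](C)=O)=[O:7]>>C[C:4](=O)[O-:5].CN(C)C(=O)C[CH2:6][N:8]=[C:3]=[O:7]`. The step drawn here, read from left to right, is a Lossen rearrangement of an O-acyl hydroxamate anion to an isocyanate and a carboxylate ion.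

Reading the two sides against each other, C6-N8 forms, C6-C3 breaks and N8-O5 breaks, all in the same step. C6 thus moves from C3 to N8. C3-N8 rises to a double bond, and in the isocyanate C3 stands between N8 and O7. O5 departs with C4 as the carboxylate ion and bears the negative charge as drawn. The dimethylamide group and the methylene group next to it stay as they are, and neither side holds a ring.

Unless the sentence names something else, read every energy as electronic energy at B3LYP-D3(BJ)/ma-def2-SVP (with p functions on hydrogen) in a conductor-like polarizable continuum model of water and every barrier as measured from the minimum at the reactant end of the path; the geometries were optimised in that medium too. Bond orders are Wiberg bond orders in the IAO basis. Open now are the height of the barrier and the progress of C6-N8, C6-C3 and N8-O5 along the path. The path has a single stage.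

On the climb, the bonds to look at are N8-O5, C6-C3 and C6-N8. 26% into the stretch of the path in which the bonds change, the electronic energy at B3LYP-D3(BJ)/ma-def2-SVP (with p functions on hydrogen) in a conductor-like polarizable continuum model of water stands at 21.8 kcal/mol above the minimum at the reactant end of the path; C6-N8 is 2.18 Å long (bond order 0.13), C6-C3 is 1.61 Å long (0.80), N8-O5 is 1.98 Å long (0.51).

Where does the transition state lie? 42% of the stretch of the path in which the bonds change lies before the transition state. How far have the bonds come there? Judged by how far the bond changes have come at the transition state, 49% on average (under 40% early, over 60% late), the transition state is central; the per cent of the stretch says where it lies on the way, which is another measure. How high is the barrier? The calculation gives a 26.8 kcal/mol barrier above the minimum at the reactant end of the path, in electronic energy at B3LYP-D3(BJ)/ma-def2-SVP (with p functions on hydrogen) in a conductor-like polarizable continuum model of water. Beside it stands a 30.3 kcal/mol barrier above the minimum at the reactant end of the path, in electronic energy at ωB97M-V/def2-TZVP//B3LYP-D3(BJ)/ma-def2-SVP (with p functions on hydrogen) in a conductor-like polarizable continuum model of water.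

Of N8-O5 and C6-N8, which has come further at the transition state? At the transition state, N8-O5 is further along than C6-N8. And of N8-O5 and C6-C3? At the transition state, C6-C3 is less advanced than N8-O5.

Do the bonds change together or one after the other? Along the path C6-N8 lags behind N8-O5, and along the path C6-C3 lags behind N8-O5. N8-O5 reaches half of its change at 30% of the stretch of the path in which the bonds change, C6-C3 reaches half of its change at 47% of that stretch, and C6-N8 reaches half of its change at 56% of that stretch.

Beyond the saddle point, N8-O5 and C6-N8 are the bonds to read again, with C6-C3 beside them. 73% into the stretch of the path in which the bonds change, the electronic energy at B3LYP-D3(BJ)/ma-def2-SVP (with p functions on hydrogen) in a conductor-like polarizable continuum model of water stands at 5.1 kcal/mol above the minimum at the reactant end of the path; C6-N8 is 1.73 Å long (bond order 0.71), C6-C3 is 2.00 Å long (0.16), N8-O5 is 2.54 Å long (0.01). The path goes on beyond the point at 73% of that stretch: the energy there is still 40.8 kcal/mol above the minimum at the product end of the path. The step has a reaction energy of -35.7 kcal/mol between the minima at the two ends of the path, in electronic energy at B3LYP-D3(BJ)/ma-def2-SVP (with p functions on hydrogen) in a conductor-like polarizable continuum model of water.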